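`CC(C)/[CH:7]=[S+:5]/[O-:4].C[C:8](C(F)(F)F)=[CH2:1]>>CC(C)[C@@H:7]1[S:5][O:4][C@:8](C)(C(F)(F)F)[CH2:1]1`

`CC(C)/[CH:7]=[S+:5]/[O-:4].C[C:8](C1CC1)=[CH2:1]>>CC(C)[C@@H:7]1[S:5][O:4][C@:8](C)(C2CC2)[CH2:1]1`

Taken from left to right as drawn, the one reaction is a 1,3-dipolar cycloaddition of a sulfine (a thiocarbonyl oxide) to an alkene and so is the other.

The one change between the two structures lies on C8: the trifluoromethyl member bears a trifluoromethyl group there, the cyclopropyl member a cyclopropyl group. On the left-hand side of each reaction stand two molecules. One is the sulfine, with an isopropyl group and a hydrogen on C7, a double bond from C7 to S5, and O4 on S5; S5 has a formal positive charge and O4 a formal negative charge. The other is an alkene whose double bond joins the methylene carbon C1 to C8, which also bears a methyl group and the varied group. On the right-hand side stands one molecule, a ring of five atoms running C7, S5, O4, C8, C1 and back to C7. Two bonds form: C7-C1 and O4-C8. C7-S5 drops to a single bond, and C1-C8 drops to a single bond. The formal charges on S5 and O4 are gone. The varied group stands directly on C8 on both sides: on an alkene carbon at the left, on the ring carbon bonded to O4 and C1 at the right. C8 is thus itself an atom whose bonds change.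

The reaction energies compared come from the single level B3LYP-D3(BJ)/def2-SVP, for the gas phase; both reaction energies are defined alike: the difference between the separate, relaxed molecules of the two sides, with the left-hand side subtracted; which member has the lower, that is the more negative, reaction energy is said only for differences above 1.0 kcal/mol; the structures of reactants and products were optimised once, at B3LYP-D3(BJ)/def2-SVP, and their harmonic frequencies come from that level too; the zero-point-corrected energy of a molecule is its electronic energy together with what its harmonic vibrations hold at absolute zero.

In electronic energy, -46.3 kcal/mol is computed as the reaction energy of the trifluoromethyl member, -47.6 kcal/mol as that of the cyclopropyl member: a difference of 1.3 kcal/mol, and the cyclopropyl member lies lower.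

In the zero-point-corrected energy the trifluoromethyl member shows a reaction energy of -41.9 kcal/mol, the cyclopropyl member one of -43.1 kcal/mol: a difference of 1.2 kcal/mol, and the cyclopropyl member lies lower.

Subtracting the trifluoromethyl member's reaction energy from the cyclopropyl member's gives the energy of a formal exchange: the cyclopropyl member's reaction forwards, the trifluoromethyl member's backwards.

As the kind of energy changes, the trifluoromethyl member's reaction energy shifts by +4.4 kcal/mol, the cyclopropyl member's by +4.5 kcal/mol; the difference between the two changes by 0.1 kcal/mol, from -1.3 kcal/mol to -1.2 kcal/mol.

Within the class (480 counted pairs from 376 reactions), a pair's difference changes by a median of 0.2 kcal/mol, against 4.8 kcal/mol for a reaction energy alone, both as sizes; in eight pairs out of ten the change is 0.4 kcal/mol or less; 374 pairs can be ranked in electronic energy, and in the zero-point-corrected energy the ranking is unchanged in 360, reversed in none and lost, as too close, in 14; that count includes this pair.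

In the case of one more pair from this class, carry the difference in electronic energy over unchanged; eight times out of ten the difference in the zero-point-corrected energy lies within 0.4 kcal/mol of that; the ranking is kept in 360 of 374 ranked pairs; for a single reaction energy the median shift is 4.8 kcal/mol, two times the difference's 0.2 kcal/mol or more; whether the harmonic treatment is right in itself, these counts do not say.

This pair's own difference changes by 0.1 kcal/mol between the two settings, within the rule's 0.4 kcal/mol; the ranking is the same both times: the cyclopropyl member lies lower in electronic energy and in the zero-point-corrected energy.

How often such an estimate holds was counted on some computed cases of the class; for further cases it may hold less often.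

Oxidised sulfur needs a larger basis than def2-SVP. With the geometries unchanged, a better level, ωB97M-V/def2-TZVP, gives electronic reaction energies of -37.4 kcal/mol for the trifluoromethyl member and -39.0 kcal/mol for the cyclopropyl member.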